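Study notes on one step, drawn in full: `O=c1o[cH:7][cH:4][cH:9][c:6]1F.C1CC1[C:8]#[CH:1]>>O=C1O[C@@H:7]2[CH:4]=[CH:9][C@@:6]1(F)[CH:1]=[C:8]2C1CC1`.

The forecaster thought straight away that the ring would serve as a four-carbon unit ending in C6 and C7, and that the triple bond would add across those two ends. As drawn, from left to right, this step is a Diels-Alder reaction of a 2-pyrone with an alkyne. Partner A is `O=c1o[cH:7][cH:4][cH:9][c:6]1F`, which bears C4, C6, C7 and C9, and partner B is `[CH:1]#[C:8]C1CC1`, which bears C1 and C8. Read off the drawing: C6 bears the fluorine and is bonded to the carbonyl carbon, C7 is bonded to the ring oxygen, C1 is the terminal carbon of the triple bond, and C8 bears the cyclopropyl group. The two new bonds are C6-C1 and C7-C8.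

For the barrier, the forecaster reasoned that the ester group and the fluorine would leave partner A short of electrons. It judged the cyclopropyl group a mild donor at best, so the orbital match should be modest. It expected the loss of conjugation in the ring to cost energy as well. The forecaster concluded that the barrier would be clearly above that of a well-matched pair.

The forecaster argued that the two forming bonds should differ. It reasoned that C1 would be the more reactive alkyne end because of its terminal position. It expected the cyclopropyl group on C8 to get in the way of the approach and to carry positive character if that bond trailed. It thought C6 small enough to come close to C1. It argued that the nearby carbonyl would polarise C6. The forecaster concluded that C6-C1 would be the shorter and more developed bond, while C7-C8 would trail noticeably. The forecaster judged that the transition state would be central, with both distances long and the new double bonds only partly formed.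

Now the calculation. The optimised saddle point has a single imaginary frequency of 505i cm-1, and the path runs in one stage. At the fluorine-bearing end of the ring the geometry shows a C6-C1 distance of 2.17 Å at the transition state. The forecast of 2.15 Å for C6-C1 is 0.02 Å shorter than the calculated value and counts as a hit. Across at C7 comes a C7-C8 distance of 2.24 Å. The forecast of 2.40 Å for C7-C8 is 0.16 Å longer than the calculated value. C6-C1 at the transition state, 2.17 Å, is shorter than C7-C8, 2.24 Å. For scale, there is also a C6-C1 distance of 1.52 Å at the product end of the path, next to a C7-C8 distance of 1.53 Å. Then the motion across the saddle: of the stretching of the two forming bonds in the imaginary mode, C6-C1 makes up 41%, and of the stretching of the two forming bonds in the imaginary mode, C7-C8 makes up 59%.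

A note on terms: by bond order is meant the Wiberg bond order in the IAO basis, by charge the IAO charge, at B3LYP-D3(BJ)/def2-SVP. The saddle point has a C6-C1 bond order of 0.33 at the transition state and a C7-C8 bond order of 0.32. In the ring of partner A the calculation finds a C9-C4 bond order of 1.44, a C6-C9 bond order of 1.35 and a C4-C7 bond order of 1.40. The triple bond of partner B carries a C1-C8 bond order of 2.42. C6-C1 has made 34% of its change in bond order, and C7-C8 has made 33% of its change in bond order. On average the two forming bonds stand at 34% of their change in bond order. The structure has a synchronicity of 0.98 at the transition state. Along the path C6-C1 and C7-C8 change together. Now the look of the transition state. The blind forecast that the transition state would be central does not hold: the saddle point is early.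

On to the energies: energies are given in electronic energy at ωB97M-V/def2-TZVP//B3LYP-D3(BJ)/def2-SVP in the gas phase, unless something else is named, and a barrier is counted from the complex of the two partners. The electronic distortion energy of partner A at B3LYP-D3(BJ)/def2-SVP in the gas phase, 20.0 kcal/mol, is larger than that of partner B, 12.6 kcal/mol. Between the two sits an electronic interaction energy of -15.2 kcal/mol between the two distorted partners at the transition state at B3LYP-D3(BJ)/def2-SVP in the gas phase. The 20.0 kcal/mol of electronic energy to distort partner A, the 12.6 kcal/mol of electronic energy to distort partner B and the electronic interaction energy of -15.2 kcal/mol between them add up to the barrier of 17.4 kcal/mol in electronic energy above the separated molecules at B3LYP-D3(BJ)/def2-SVP in the gas phase. Over the whole step there is a reaction energy in electronic energy between the minima at the two ends of the path at ωB97M-V/def2-TZVP//B3LYP-D3(BJ)/def2-SVP in the gas phase that comes to -35.5 kcal/mol. Last comes the climb itself, a barrier in electronic energy above the complex of the two partners at ωB97M-V/def2-TZVP//B3LYP-D3(BJ)/def2-SVP in the gas phase that comes to 26.1 kcal/mol. The blind forecast of 27.0 kcal/mol for the barrier in electronic energy above the complex of the two partners at ωB97M-V/def2-TZVP//B3LYP-D3(BJ)/def2-SVP in the gas phase lies 0.9 kcal/mol over the calculated value and counts as a hit.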